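Look at the drawing, class, and name the bonds: `c12c(c(OCc3oc[c:4]([O-:8])c(c3)=O)ccc1)nccc2.[CH3:3][Cl:6]>>n1cccc2c1c(ccc2)OCc1oc[c:4](c(=O)c1)[O:8][CH3:3].[Cl-:6]`. O8-C3 forms and C3-Cl6 breaks, and those are the two bonds you have to follow. What happens here is an SN2 attack on an alkyl halide by an aryloxide.

What sits on the reacting atoms? O8 bears the formal negative charge and is bonded to C4, a member of a six-membered ring. That ring also holds a ring oxygen and a carbonyl group, and the carbonyl carbon is a direct neighbour of C4. C3 is a methyl carbon, with three hydrogens and Cl6 around it. Further round the ring, a carbon next to the ring oxygen bears a methylene group, and its ether oxygen links to a fused two-ring system with a ring nitrogen.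

So what is open? How long are the two bonds at the transition state, how much bonding do they show there, and what is the barrier?

Take two reference lengths: you have C3-Cl6 of length 1.82 Å at the path's reactant end, and O8-C3 at 1.43 Å at the path's end. Against them stand lengths of 2.02 Å for O8-C3 and 2.20 Å for C3-Cl6 in the transition structure. How straight is the line through the three atoms involved? The computed structure shows an angle O8-C3-Cl6 of 178° in the transition state.

A word on terms: GFN2-xTB supplied charges and Wiberg bond orders. How much bonding do the two partners share across C3? You find a bond order of 0.36 for O8-C3 in the transition structure and a bond order of 0.53 for C3-Cl6. And on the ring side of O8? There the computation yields a bond order of 1.34 for C4-O8.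

Which partner gives electrons? Here, the substrate has given up charge at the transition state, and the chloromethane has taken up charge at the transition state.

Now, how high is the step? The neural network potential OrbMol v2 provided geometries and energies. As for the energies, gas-phase free energy (298 K, 1 atm, Grimme's treatment of low modes) is meant, measured from the partners' complex, save where noted. For this step the computation gives a barrier of 15.9 kcal/mol. The barrier rests on a single initial conformer. The potential was built to copy ωB97M-V with def2-TZVPD.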